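The step is drawn as `c1(c(C(NC2CCCC2)=O)[c:3]([O-:1])c2sccc2n1Cc1ccccc1)=O.[CH3:2][Cl:5]>>c12sccc1n(Cc1ccccc1)c(=O)c([c:3]2[O:1][CH3:2])C(=O)NC1CCCC1.[Cl-:5]`. In the substrate, O1 carries the formal negative charge and sits on C3, a carbon of a six-membered ring that contains one nitrogen. One ring neighbour of C3 bears the carboxamide group with its cyclopentyl substituent; the other is a fusion carbon shared with the five-membered sulfur ring and bonded to the sulfur. The next ring atom beyond the amide-bearing carbon is a ring carbonyl carbon, and the ring nitrogen bears a benzyl group. In the chloromethane, C2 carries three hydrogens and Cl5. In the product, C2 is bonded to O1, and Cl5 is a chloride ion: O1-C2 forms and C2-Cl5 breaks. What happens here is a displacement of halide from an alkyl halide by an aryloxide. How high is the barrier of this step, and what becomes of that number when the kind of energy or the zero of the count is changed?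

Both geometries and energies rest on a neural network potential, OrbMol v2. For the energies of this step, the zero is the isolated molecules, with gas-phase electronic energy, if nothing else is said. The step has a barrier of 17.6 kcal/mol, in electronic energy, above the isolated molecules. The barrier belongs to a single initial conformer.

The next kind of energy is free energy. The treatment of low modes after Grimme gives each vibration an entropy between that of a harmonic oscillator and that of a free rotor, closer to the rotor the softer the vibration, while zero-point energy and enthalpy stay harmonic. Free energy (low modes treated after Grimme, at 298 K and 1 atm) in place of electronic energy lifts the barrier measured from the separated molecules by 11.9 kcal/mol. The step then carries a barrier of 29.5 kcal/mol, in free energy, above the isolated molecules.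

From where is the barrier counted? Two partners offer two zeros: the separate molecules and the minimum that they form as a pair. The electronic barrier is 10.5 kcal/mol higher from the complex of the two partners than from the isolated molecules. The same saddle point carries a barrier of 28.1 kcal/mol, in electronic energy, above the partners' complex. The free-energy counterpart is a barrier of 28.6 kcal/mol, in free energy, above the complex of both partners. The potential aims to copy ωB97M-V/def2-TZVPD.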